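The forecaster thought at once of a ring on seeing this step. The step as drawn is `CS[C:3](=[S:8])[O:6][CH2:2][CH2:5]N(C)C(C)=O>>CS[C:3]([SH:8])=[O:6].CC(=O)N(C)[CH:5]=[CH2:2]`. The step drawn here, read from left to right, is a Chugaev elimination.

On the left stands one molecule. C3 carries a methylthio group, a double bond to S8 and a single bond to O6. O6 is joined to C2, C2 is joined to C5, and C5 carries H5 and the nitrogen of an amide group. On the right stand two molecules. One has C3 with its methylthio group, a double bond to O6 and a single bond to S8, and S8 now carries the former H5. The other has the amide nitrogen on C5, and C5 is joined to C2 by a double bond. So H5-S8 forms, H5-C5 and C2-O6 break, C5-C2 rises to a double bond, O6-C3 rises to a double bond and C3-S8 drops to a single bond.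

The forecaster expected S8 to reach over and take H5 from C5 as C2-O6 let go, through a ring of six atoms. It reasoned that the amide nitrogen on C5 would make the new double bond conjugated, and it expected this to ease the climb a little. It argued that a positive charge growing on C2 would get no direct help from the nitrogen two atoms away, and it concluded that the climb would stay hard. The forecaster guessed a figure for that climb. The forecaster pictured C2-O6 as well stretched and the hydrogen transfer as advanced but unfinished, and it guessed a length for each of C2-O6 and H5-S8. The forecaster argued that bond breaking and bond making would both be partly developed. It reasoned that the step would not run strongly downhill, and it concluded that the transition state would sit near the middle of the path.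

Now to the calculation. The level is ωB97M-V/def2-TZVP//B3LYP-D3(BJ)/def2-SVP in the gas phase and the energies are given in electronic energy, unless something else is named; a barrier is counted from the minimum at the reactant end of the path. How high is the climb? The calculation gives a barrier of 48.4 kcal/mol in electronic energy above the minimum at the reactant end of the path at ωB97M-V/def2-TZVP//B3LYP-D3(BJ)/def2-SVP in the gas phase. The blind forecast of 33.0 kcal/mol for the barrier in electronic energy above the minimum at the reactant end of the path at ωB97M-V/def2-TZVP//B3LYP-D3(BJ)/def2-SVP in the gas phase lies 15.4 kcal/mol under the calculated value. Next comes a reaction energy of 1.1 kcal/mol in electronic energy between the minima at the two ends of the path at ωB97M-V/def2-TZVP//B3LYP-D3(BJ)/def2-SVP in the gas phase.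

Now the bonds themselves, beginning with the one that joins the two halves of the molecule. The optimised structures have C2-O6 measuring 1.44 Å at the reactant end of the path and C2-O6 measuring 2.06 Å at the transition state. The forecast of 1.95 Å for C2-O6 is 0.11 Å shorter than the calculated value and counts as a hit.

The hydrogen comes next, on its carbon side. Here the structures have H5-C5 measuring 1.10 Å at the reactant end of the path and H5-C5 measuring 1.23 Å at the transition state. On its sulfur side, the path ends with H5-S8 measuring 1.37 Å at the product end of the path, and the computed saddle structure has H5-S8 measuring 1.84 Å at the transition state. The forecast of 1.65 Å for H5-S8 is 0.19 Å shorter than the calculated value. The same structure also shows an angle H5-C5-C2-O6 of -25° at the transition state.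

How far has each bond come? By bond order is meant the Wiberg bond order in the IAO basis, by charge the IAO charge, at B3LYP-D3(BJ)/def2-SVP. The three bonds drawn as forming or breaking come out as C2-O6 with a bond order of 0.32 at the transition state, H5-C5 with a bond order of 0.60 and H5-S8 with a bond order of 0.29. The three bonds inside the ring that stay in place have C5-C2 with a bond order of 1.31, O6-C3 with a bond order of 1.48 and C3-S8 with a bond order of 1.31. The oxygen that ends up as the carbonyl oxygen has a charge of -0.30 e on O6 at the reactant end of the path and a charge of -0.43 e on O6 at the transition state. The sulfur has a charge of -0.20 e on S8 at the reactant end of the path and a charge of -0.18 e on S8 at the transition state.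

Progress can be put in plain shares. C2-O6 has made 64% of its change in bond order, and H5-C5 has made 36% of its change in bond order. H5-S8 has made 32% of its change in bond order, and the three forming and breaking bonds have made 44% of their change in bond order on average. At the transition state, C2-O6 is further along than H5-C5, and at the transition state, H5-S8 is less advanced than C2-O6. H5-C5 and H5-S8 are about equally far along at the transition state. The path has a single stage. The blind forecast that the transition state would be central holds: this is a central transition state.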